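In `c1ccc([C:2]#[N+:3][CH2-:4])cc1.c1coc([C:9]#[CH:8])c1>>c1ccc([C:2]2=[N:3][CH2:4][C:9](c3ccco3)=[CH:8]2)cc1` the bonds to be made are C2-C8 and C4-C9, both between the two molecules on the left, and the drawing marks no bond as broken outright. As drawn, from left to right, this step is a 1,3-dipolar cycloaddition of a nitrile ylide to an alkyne. The ylide `[CH2-:4][N+:3]#[C:2]c1ccccc1` has C2, N3 and C4 as a chain of three atoms. C2 carries a phenyl ring and no hydrogen, and it is triple-bonded to N3. N3 bears the formal positive charge and has no neighbours beyond C2 and C4. C4 is a methylene end with two hydrogens and the formal negative charge. The alkyne `[CH:8]#[C:9]c1ccco1` is a terminal one: C8 carries one hydrogen, and C9 carries a furan ring, attached through the ring carbon next to the ring oxygen. The product `[CH:8]1=[C:9](c2ccco2)[CH2:4][N:3]=[C:2]1c1ccccc1` is a neutral molecule with a five-membered ring of four carbons and one nitrogen, in the sequence C2, N3, C4, C9, C8. The new bond C2-C8 joins the phenyl-bearing carbon to the terminal alkyne carbon, and the new bond C4-C9 joins the methylene end to the furan-bearing carbon. What is gone is the triple bond of each molecule: the carbon-nitrogen triple bond of the ylide appears in the ring as a carbon-nitrogen double bond, and C8-C9 appears as a carbon-carbon double bond. The formal charges on N3 and C4 have no counterpart in the product. Electronic energies in the gas phase are used throughout; reaction energies are differences between the separate, relaxed molecules of the two sides; one set of geometries, optimised at B3LYP-D3(BJ)/def2-SVP, serves both levels. From B3LYP-D3(BJ)/def2-SVP to B3LYP-D3(BJ)/def2-TZVP this step's reaction energy goes from -97.6 kcal/mol to -91.9 kcal/mol, a shift of +5.7 kcal/mol. Over 296 counted steps of this class, the shift has a median of +5.6 kcal/mol, eight of ten from +5.1 kcal/mol to +6.4 kcal/mol; this step is among those counted and lies inside that span. On a further step of the class, add 5.6 kcal/mol to the value at B3LYP-D3(BJ)/def2-SVP, and the result estimates that step's reaction energy at B3LYP-D3(BJ)/def2-TZVP, usually to within 0.8 kcal/mol (how far that span reaches from its median); such a margin covers the move from one level to the other and says nothing of the error left at the second. For this step the rule yields -97.6 kcal/mol plus 5.6 kcal/mol, that is -92.0 kcal/mol; the calculation at B3LYP-D3(BJ)/def2-TZVP has -91.9 kcal/mol; the difference, 0.1 kcal/mol, is inside the margin.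

How often such an estimate holds was counted on some computed cases of the class; for further cases it may hold less often.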